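The forecaster could see the structures and which bonds change, and it could see no computed number: no energy, no length, no bond order. The reaction as drawn is `COC(=O)[N-:3][N+:7](C)=[CH2:9].c1coc(C[C:5]#[CH:2])n1>>COC(=O)[N:3]1[N:7](C)[CH2:9][C:5](Cc2ncco2)=[CH:2]1`. As drawn, from left to right, this step is a 1,3-dipolar cycloaddition of an azomethine imine to an alkyne. Partner A is `[CH2:9]=[N+:7](C)[N-:3]C(=O)OC`, which bears N3, N7 and C9, and partner B is `[CH:2]#[C:5]Cc1ncco1`, which bears C2 and C5.

Read the drawing from left to right. In partner A the methylene carbon C9 is double-bonded to N7, which carries a methyl group and the formal plus charge. N7 is joined to N3, which carries the formal minus charge and the methoxycarbonyl group. In partner B, C2 is the terminal alkyne carbon with its hydrogen, and C5 carries a methylene link to the oxazole ring. Two bonds must form, C9-C5 and N3-C2. C9-N7 drops to a single bond, and the triple bond C5-C2 ends as a double bond. The product is a five-membered ring with two nitrogens side by side, and the oxazole ring stays as drawn.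

The forecaster reasoned that the alkyne would be only weakly activated, with a simple alkyl substituent and no conjugating acceptor. The forecaster judged azomethine imines to be among the more reactive dipoles, and it reasoned from that pairing toward a figure for the barrier above the complex. The forecaster expected C9-C5 to be the shorter of the two forming bonds at the transition state. It reasoned that carbon-carbon bond formation at the soft methylene end should run ahead. The forecaster argued that the carbonyl group next to N3 should damp the nucleophilicity of that nitrogen, and it expected N3-C2 to stay the longer contact. The forecaster pictured an alkyne still close to linear and a dipole only a little pyramidalised. It concluded that the transition state would be central.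

Now to the calculation. It locates a saddle point with a single imaginary frequency of 347i cm-1, and along the path the bonds change in one stage. How high is that saddle point? Unless something else is named, an energy here is a free energy (low modes after Grimme, 1 M) at ωB97M-V/def2-TZVP on geometries from B3LYP-D3(BJ)/def2-SVP in the gas phase and a barrier is counted from the complex of the two partners. The computed climb is a 15.1 kcal/mol barrier in free energy (low modes after Grimme, 1 M) above the complex of the two partners at ωB97M-V/def2-TZVP//B3LYP-D3(BJ)/def2-SVP in the gas phase. The blind forecast of 23.0 kcal/mol for the barrier in free energy (low modes after Grimme, 1 M) above the complex of the two partners at ωB97M-V/def2-TZVP//B3LYP-D3(BJ)/def2-SVP in the gas phase came out 7.9 kcal/mol too high. Beyond the top the path runs on to the product, with a reaction energy that comes to -55.2 kcal/mol in free energy (low modes after Grimme, 1 M) between the minima at the two ends of the path at ωB97M-V/def2-TZVP//B3LYP-D3(BJ)/def2-SVP in the gas phase.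

Where does the cost of the climb sit? Each partner has to be distorted to reach the transition state, and the electronic distortion energy of partner A at B3LYP-D3(BJ)/def2-SVP in the gas phase, 8.3 kcal/mol, and that of partner B, 8.6 kcal/mol, are about the same. Set against that stands an electronic interaction energy of -16.7 kcal/mol between the two distorted partners at the transition state at B3LYP-D3(BJ)/def2-SVP in the gas phase. Next, the frontier orbitals of the separate molecules. Partner A has the HOMO of partner A at -6.0 eV at B3LYP-D3(BJ)/def2-SVP and the LUMO of partner A at -1.6 eV at B3LYP-D3(BJ)/def2-SVP. Partner B has the HOMO of partner B at -6.9 eV at B3LYP-D3(BJ)/def2-SVP and the LUMO of partner B at -0.3 eV at B3LYP-D3(BJ)/def2-SVP. Looking across from one molecule to the other, the gap from the HOMO of partner B to the LUMO of partner A at B3LYP-D3(BJ)/def2-SVP, 5.3 eV, is smaller than the gap from the HOMO of partner A to the LUMO of partner B at B3LYP-D3(BJ)/def2-SVP, 5.7 eV.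

How far apart are the reacting atoms at the top of the climb? The optimised structure has a C9-C5 distance of 2.33 Å at the transition state. The forecast of 2.20 Å for C9-C5 came out 0.13 Å too short, which counts as a hit. The other new bond stands at an N3-C2 distance of 2.21 Å. The forecast of 2.50 Å for N3-C2 came out 0.29 Å too long. The guess that C9-C5 would be the shorter of the two forming bonds does not hold. For comparison, the finished ring has a C9-C5 distance of 1.51 Å at the product end of the path and an N3-C2 distance of 1.40 Å. The motion across the saddle point divides up as well: C9-C5 makes up 70% of the stretching of the two forming bonds in the imaginary mode, and N3-C2 makes up 30% of the stretching of the two forming bonds in the imaginary mode.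

Distances are one measure, and bond orders are another. The bond orders are of Wiberg's kind, in the IAO basis and the charges are IAO charges, at B3LYP-D3(BJ)/def2-SVP. The bond order of C9-C5 at the transition state, 0.27, and that of N3-C2, 0.27, are about the same. The old multiple bonds of the partners show a bond order of 2.55 for C5-C2 at the transition state and a bond order of 1.44 for C9-N7. Measured against the finished ring, C9-C5 has covered 27% of the way to its product bond order, and N3-C2 has covered 24% of the way to its product bond order. On average the two forming bonds stand at 26% of their change in bond order. At the transition state, C9-C5 and N3-C2 are about equally far along. As for the look of the saddle point as a whole, the blind forecast that the transition state would be central does not hold: this is an early transition state.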